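Take the step as drawn, `COC(=O)C[N+:9](=[CH2:7])[O-:5].Cl[C:1]#[CH:2]>>COC(=O)C[N:9]1[CH2:7][C:1](Cl)=[CH:2][O:5]1`, and ask what the structures alone can tell. In one reactant, N9 carries the methylene end C7 through a double bond and O5 through a single bond. N9 bears the formal positive charge and O5 the formal negative one. A methylene carbon links N9 to the methyl ester group. In the other reactant, a triple bond joins C1, which carries the chlorine, to C2, which carries a hydrogen. Two bonds form, C7-C1 and O5-C2. C7-N9 drops to a single bond, and C1-C2 drops to a double bond. As drawn, from left to right, this step is a 1,3-dipolar cycloaddition of a nitrone to an alkyne.

What has to be known about the geometries? The saddle point and the minima on both sides were optimised at B3LYP-D3(BJ)/def2-SVP, and each other level here is a single point on those geometries. At the saddle point, the reacting atoms C7, C1, C2, O5 and N9 form a ring of five atoms.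

The structures leave two questions open. How high is the barrier, and how far does its number differ from level to level? Any answer needs its terms fixed. Unless the sentence names something else, read every energy as electronic energy at B3LYP-D3(BJ)/def2-SVP in the gas phase and every barrier as measured from the separated molecules.

What does the geometry's own level give? The calculation arrives at a 6.5 kcal/mol barrier at B3LYP-D3(BJ)/def2-SVP in the gas phase, in electronic energy, above the separated molecules. The two sides of the step are separated by a reaction energy of -57.7 kcal/mol at B3LYP-D3(BJ)/def2-SVP in the gas phase, in electronic energy, between the separate, relaxed molecules of the two sides.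

Is that barrier number tied to its level? A single point answers with an 11.9 kcal/mol barrier at ωB97M-V/def2-TZVP//B3LYP-D3(BJ)/def2-SVP in the gas phase, in electronic energy, above the separated molecules. For the two sides of the step, it yields a reaction energy of -57.2 kcal/mol at ωB97M-V/def2-TZVP//B3LYP-D3(BJ)/def2-SVP in the gas phase, in electronic energy, between the separate, relaxed molecules of the two sides. How large is the shift? With B3LYP-D3(BJ)/def2-SVP as the reference, ωB97M-V/def2-TZVP//B3LYP-D3(BJ)/def2-SVP gives a barrier, counted from the separated molecules, that is 5.4 kcal/mol higher, in electronic energy in the gas phase.

One single point is thin evidence, and a sceptic asks for another. This one brings a 12.1 kcal/mol barrier at ωB97X-D/6-311+G(d,p)//B3LYP-D3(BJ)/def2-SVP in the gas phase, in electronic energy, above the separated molecules. Its figure for the two sides is a reaction energy of -56.5 kcal/mol at ωB97X-D/6-311+G(d,p)//B3LYP-D3(BJ)/def2-SVP in the gas phase, in electronic energy, between the separate, relaxed molecules of the two sides. And its shift? With B3LYP-D3(BJ)/def2-SVP as the reference, ωB97X-D/6-311+G(d,p)//B3LYP-D3(BJ)/def2-SVP gives a barrier, counted from the separated molecules, that is 5.6 kcal/mol higher, in electronic energy in the gas phase.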